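`COC[C:5]#[N+:3][S-:2].FC(F)(F)[C:7]#[CH:6]`

To make C5-C6 and S2-C7, I start from the reaction as drawn: `COC[C:5]#[N+:3][S-:2].FC(F)(F)[C:7]#[CH:6]>>COC[c:5]1[n:3][s:2][c:7](C(F)(F)F)[cH:6]1`. The step drawn here, read from left to right, is a 1,3-dipolar cycloaddition of a nitrile sulfide to an alkyne.

On the left stands the nitrile sulfide `COC[C:5]#[N+:3][S-:2]`. Its chain runs from S2, which carries the formal negative charge, to N3, which carries the formal positive charge, and on to C5 through a triple bond. C5 also bears a methoxymethyl group, an ether side chain joined through its methylene carbon. The partner is `[CH:6]#[C:7]C(F)(F)F`, a terminal alkyne: C6 carries a hydrogen, C7 carries a trifluoromethyl group, and a triple bond joins the two. On the right stands `COC[c:5]1[cH:6][c:7](C(F)(F)F)[s:2][n:3]1`, a neutral isothiazole, which is a five-membered ring holding one sulfur, one nitrogen and three carbons. The new bonds are two: C5-C6 joins the nitrile sulfide's carbon to the hydrogen-bearing alkyne carbon, and S2-C7 joins the sulfur to the carbon with the trifluoromethyl group. No bond is drawn as broken outright. What goes is the triple bond in C5-N3 and the triple bond in C6-C7: both stand as ring bonds in the product. The formal charges on S2 and N3 are gone as well.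

Electronic energies in the gas phase are used throughout; the two levels differ in how the energy is computed, not in the structures: the geometries are those of B3LYP-D3(BJ)/def2-SVP; by reaction energy is meant the difference between the separate, relaxed molecules of the two sides. This step's reaction energy reads -80.7 kcal/mol at B3LYP/def2-SVP and -87.8 kcal/mol at B3LYP-D3(BJ)/def2-SVP: a shift of -7.1 kcal/mol. Among the 396 steps counted for this class, the shift has its median at -8.8 kcal/mol; -10.6 kcal/mol to -7.0 kcal/mol holds eight of ten; among those counted, this step lies inside that span. With a further step of this class in hand, the class's rule gives that step's reaction energy at B3LYP-D3(BJ)/def2-SVP as the one at B3LYP/def2-SVP less 8.8 kcal/mol, allowing 1.8 kcal/mol, that span's farthest reach from its median; the margin is on the shift between the two levels alone, not on how accurate either level is. Worked on this step, -80.7 kcal/mol less 8.8 kcal/mol makes -89.5 kcal/mol; the calculation at B3LYP-D3(BJ)/def2-SVP has -87.8 kcal/mol; the two values lie 1.7 kcal/mol apart, inside the margin.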